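Which bonds change in `N#Cc1cccc(S[C:8]([O:7][CH2:5][CH:1]=[CH2:6])=[S:3])c1>>N#Cc1cccc(S[C:8](=[O:7])[S:3][CH2:6][CH:1]=[CH2:5])c1`, and what does the calculation give for its barrier?

S3-C6 has to be made and O7-C5 has to be broken. As drawn, from left to right, this step is a [3,3] rearrangement of an O-allylic thiono compound to the S-allylic thiolo compound, drawn as one step. Take the reactant, `N#Cc1cccc(S[C:8]([O:7][CH2:5][CH:1]=[CH2:6])=[S:3])c1`. Its centre is C8, a carbon with three neighbours: S3 through a double bond, O7 through a single bond, and an unlabelled sulfur through a single bond. That unlabelled sulfur is bonded to a benzene ring, and the ring carries a cyano group meta to it. O7 bears a chain of three carbons. C5 is the methylene carbon on O7, C1 is the middle carbon with one hydrogen, and C6 is the methylene end, joined to C1 through a double bond.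

Now the product, `N#Cc1cccc(S[C:8](=[O:7])[S:3][CH2:6][CH:1]=[CH2:5])c1`. C8-O7 rises to a double bond and S3-C8 drops to a single bond. C8 is a carbonyl carbon in the product, with two sulfur neighbours. Along the chain, C5-C1 rises to a double bond and C1-C6 drops to a single bond. C6, the methylene end in the reactant, is the carbon on S3 in the product, and C5, the carbon on O7 in the reactant, is the methylene end in the product.

All barriers rest on electronic energies from B3LYP-D3(BJ)/def2-SVP; as its zero a barrier has the reactant at its lowest located minimum; every structure stays as optimised in the gas phase; a solvent model changes the energy alone. This step's barrier is 23.4 kcal/mol in the gas phase and 22.3 kcal/mol in a conductor-like polarizable continuum model of toluene: the change of medium shifts the barrier by -1.1 kcal/mol. Taking the 367 counted steps of the class together, the median shift of the barrier is -0.9 kcal/mol; eight of ten lie between -1.3 kcal/mol and -0.3 kcal/mol; this step is one of the counted; it lies within that span. When a further step of the class is taken up, the class's rule gives that step's barrier in the conductor-like model of toluene as the one in the gas phase less 0.9 kcal/mol, plus or minus 0.6 kcal/mol, the farthest that the span runs from its median; such a margin leaves the continuum model's own error aside; more than half of the median shift is margin here (0.6 kcal/mol of 0.9 kcal/mol): the direction carries to a further step, the size much less so. This step's barrier by the rule is 23.4 kcal/mol less 0.9 kcal/mol, which is 22.5 kcal/mol; computed in the conductor-like model of toluene, the barrier is 22.3 kcal/mol, and that leaves 0.2 kcal/mol, inside the margin; with nothing taken off the gap would be 1.1 kcal/mol.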